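Methyl diazoacetate, `COC(=O)[CH:7]=[N+:4]=[N-:5]`, carries an ester group and one hydrogen on C7. C7 is double-bonded to N4, which bears the formal positive charge, and the formal negative charge stands on N5. In the alkyne, `CC[C:9]#[C:2]C`, the triple bond C9-C2 has an ethyl group on C9 and a methyl group on C2. The product is drawn as `CC[C:9]1=[C:2](C)[N:5]=[N:4][C@H:7]1C(=O)OC`.

The step drawn here, read from left to right, is a 1,3-dipolar cycloaddition of a diazo compound to an alkyne.

Which atoms become bonded? C7-C9 forms, joining the ester-bearing carbon to the ethyl-bearing carbon. N5-C2 forms, joining the terminal nitrogen to the methyl-bearing carbon.

What becomes of the bonds already drawn? C7-N4 drops to a single bond. C9-C2, triple in the alkyne, is a double bond in the product.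

What does the product consist of? It has a five-membered ring of C7, N4, N5, C2 and C9, and it carries no formal charges. C7 is a stereocentre, the one ring atom with four single bonds.

Barriers are heights above the separated molecules; the structures are the gas-phase ones throughout, and a solvent model is laid on them in single-point calculations; every barrier here is an electronic energy at B3LYP-D3(BJ)/def2-SVP. The barrier of this step is 19.2 kcal/mol in a conductor-like polarizable continuum model of acetonitrile, 19.0 kcal/mol in the SMD (solvation model based on density) continuum model of acetonitrile; that makes a shift of -0.2 kcal/mol. Across the 520 steps counted in this class, the shift of the barrier has -0.8 kcal/mol as its median and -1.3 kcal/mol to -0.2 kcal/mol as the span of eight in ten; this step belongs to those counted and lies at the upper edge of that span. For a further step that belongs to this class, to get the barrier in the SMD model of acetonitrile, take 0.8 kcal/mol off the one in the conductor-like model of acetonitrile; the margin on that is 0.6 kcal/mol, the span's greatest distance from the median; the margin is on the shift alone, not on how true either model is; more than half of the median shift is margin here (0.6 kcal/mol of 0.8 kcal/mol): the direction carries to a further step, the size much less so. For the step at hand, 19.2 kcal/mol less 0.8 kcal/mol gives 18.4 kcal/mol; in the SMD model of acetonitrile the calculation finds 19.0 kcal/mol; the gap, 0.6 kcal/mol, lies inside the margin; with nothing taken off the gap would be 0.2 kcal/mol: on this step the rule does worse than leaving the barrier as it is.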